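Which bonds change in this step, between which atoms, and what barrier does the calculation give for it? The structures as drawn, `c1cc([C:4]#[N+:8][N-:1][CH:9]=[CH2:2])co1>>c1cc([C:4]2=[N:8][N:1]=[CH:9][CH2:2]2)co1`, carry a furan ring on C4 and a vinyl group on N1. As drawn, from left to right, this step is a 1,5-electrocyclisation of an N-vinyl nitrile imine.

The reactant is an open chain of five atoms, C4, N8, N1, C9 and C2, with the furan ring at one end of it. That ring is joined to C4 through a ring carbon that is one atom removed from the ring oxygen. C4 bears no hydrogen: its bonds go to that ring carbon and, by a triple bond, to N8. N8 carries the formal positive charge and N1, next along the chain, the formal negative charge. N1 is bonded to C9, and C9, which bears one hydrogen, is joined by a double bond to C2, a methylene end with two hydrogens. The two ends of the chain, C4 and C2, are unbonded in the reactant.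

In the step, the new bond C4-C2 forms; it is the one bond that forms, and none breaks. C4-N8 drops to a double bond, C9-C2 drops to a single bond, and N1-C9 rises to a double bond. N1-N8 is drawn as a single bond on both sides. The product is a neutral five-membered ring, with no formal charge left on N8 or N1, in which C4 keeps the furan ring, C2 is a methylene between C4 and C9, and C9 keeps its one hydrogen.

On geometries from B3LYP-D3(BJ)/def2-SVP throughout: electronic energies in the gas phase, with barriers from the reactant at its lowest located minimum. This step's barrier reads 16.7 kcal/mol at M06-2X/def2-TZVP and 12.6 kcal/mol at ωB97M-V/def2-TZVP, a move by -4.1 kcal/mol. The 99 steps of its class computed alike show -4.1 kcal/mol in the median for that change, eight of ten between -5.1 kcal/mol and -3.7 kcal/mol: this step lies inside that span. Add the class's median to a barrier at M06-2X/def2-TZVP: in eight of ten or more of these steps the sum lay within 1.0 kcal/mol of the barrier at ωB97M-V/def2-TZVP; on a next step of the class allow for as much. For this step too the sum came within the allowance: 12.6 kcal/mol, 0.0 kcal/mol from its barrier at ωB97M-V/def2-TZVP; with nothing added the two barriers lie 4.1 kcal/mol apart; this step is itself among the 99 steps counted.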